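`FC(F)(F)[C:1]([CH:2]=[CH2:5])=[CH2:6].O=C1OC(=O)[CH:4]=[CH:7]1`

Six atoms carry every change in this step: C1, C2, C5 and C6 of the diene, C4 and C7 of the anhydride. At the saddle point these reacting atoms form a ring of six, in the exo shape.

The diene is `FC(F)(F)[C:1]([CH:2]=[CH2:5])=[CH2:6]`, with the trifluoromethyl group on C1. Its ends are the two methylene carbons C5 and C6. The partner is `O=C1OC(=O)[CH:4]=[CH:7]1`, a five-membered cyclic anhydride whose only carbon-carbon double bond is C7-C4.

Reading the product `O=C1OC(=O)[C@@H:4]2[CH2:6][C:1](C(F)(F)F)=[CH:2][CH2:5][C@H:7]12`: C5-C7 forms and C6-C4 forms. C5-C2 drops to a single bond, C1-C6 drops to a single bond, and C7-C4 drops to a single bond. C2-C1 rises to a double bond, and C1 still bears the trifluoromethyl group. So a cyclohexene is fused onto the anhydride at C4 and C7.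

Note to self on the method: saddle point and minima were optimised at B3LYP-D3(BJ)/def2-SVP, and the two other levels are single points on those geometries.

Questions I want answered here. How high is the barrier at the geometry's own level? What do the two other levels give for the same saddle point? How many kcal/mol lie between them?

Convention for everything below: unless something else is named, an energy here is an electronic energy at B3LYP-D3(BJ)/def2-SVP in the gas phase, and a barrier is counted from the separated molecules.

Barriers, starting with the geometry's own level, for which the calculation gives a barrier of 7.6 kcal/mol in electronic energy above the separated molecules at B3LYP-D3(BJ)/def2-SVP in the gas phase. The single point with the next name on my list yields a barrier of 14.4 kcal/mol in electronic energy above the separated molecules at ωB97M-V/def2-TZVP//B3LYP-D3(BJ)/def2-SVP in the gas phase. For the third level the result is a barrier of 15.1 kcal/mol in electronic energy above the separated molecules at ωB97X-D/def2-TZVP//B3LYP-D3(BJ)/def2-SVP in the gas phase.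

Reaction energies, same order. The geometry's own level has a reaction energy in electronic energy between the separate, relaxed molecules of the two sides at B3LYP-D3(BJ)/def2-SVP in the gas phase that comes to -48.4 kcal/mol. Next comes a reaction energy in electronic energy between the separate, relaxed molecules of the two sides at ωB97M-V/def2-TZVP//B3LYP-D3(BJ)/def2-SVP in the gas phase that comes to -48.3 kcal/mol. Then there is a reaction energy in electronic energy between the separate, relaxed molecules of the two sides at ωB97X-D/def2-TZVP//B3LYP-D3(BJ)/def2-SVP in the gas phase that comes to -48.4 kcal/mol.

Now the shifts in the barrier, same order again. Set against B3LYP-D3(BJ)/def2-SVP, ωB97M-V/def2-TZVP//B3LYP-D3(BJ)/def2-SVP raises the barrier, counted from the separated molecules, by 6.8 kcal/mol, both in electronic energy in the gas phase. Set against B3LYP-D3(BJ)/def2-SVP, ωB97X-D/def2-TZVP//B3LYP-D3(BJ)/def2-SVP raises the barrier, counted from the separated molecules, by 7.6 kcal/mol, both in electronic energy in the gas phase.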